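What sits on the atoms that react? Start with the drawing: `CC[C:5]1=[CH:4][C@@H:2](C)[N:9]=[N:3][CH2:6]1>>CC[C:5](/[CH:4]=[CH:2]/C)=[CH2:6].[N:9]#[N:3]`. The step drawn here, read from left to right, is a retro-Diels-Alder loss of dinitrogen from a 3,6-dihydropyridazine to a diene. On the left you have a six-membered ring made of the carbons C2, C4, C5 and C6 and the nitrogens N3 and N9. C2 is a stereocentre carrying a methyl group and one hydrogen. C6 is a methylene carbon, and its neighbour C5 carries the ethyl group. What breaks? C2-N9 breaks and C6-N3 breaks, and N3-N9 rises to a triple bond in dinitrogen. What happens among the carbons? C2-C4 rises to a double bond, C5-C6 rises to a double bond, and C4-C5 drops to a single bond. The open-chain diene has C6 as its methylene end, and its C2-C4 double bond is drawn trans.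

Each barrier stands above the reactant at its lowest located minimum; all barriers rest on electronic energies from B3LYP-D3(BJ)/def2-SVP; every structure stays as optimised in the gas phase; a solvent model changes the energy alone. This step's barrier is 9.8 kcal/mol in the gas phase and 11.7 kcal/mol in a conductor-like polarizable continuum model of acetonitrile; that makes a shift of +1.9 kcal/mol. Across the 345 steps counted in this class, a median shift of +1.9 kcal/mol is found, and a span of +0.8 kcal/mol to +2.3 kcal/mol for eight of ten; this step, itself counted, lies within that span. Where a further step of this class comes in, the barrier in the gas phase plus 1.9 kcal/mol serves as the estimate of the one in the conductor-like model of acetonitrile; the margin that goes with the estimate is 1.1 kcal/mol (so far does the span reach from its median); what the margin covers is the shift's spread among the counted steps, not a model's error; with 1.1 kcal/mol of margin on 1.9 kcal/mol, eight cases of ten share the sign of the shift, while its size runs from +0.8 kcal/mol to +2.3 kcal/mol. For the step at hand, 9.8 kcal/mol plus 1.9 kcal/mol gives 11.7 kcal/mol, the very value computed in the conductor-like model of acetonitrile, to the tenth; the barrier in the gas phase, left as it is, lies 1.9 kcal/mol from the value computed in the conductor-like model of acetonitrile.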